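The bonds that form and break in this step all meet at the copper centre and the alkene it holds: `[CuH:1]<-1<-2(<-[P](C)(C)c3c([P]2(C)C)cccc3)<-[CH2:4]=[CH:3]1CN(C1=CC(=O)c2c1cccc2)[C@H]1c2ccccc2CC1>>[Cu:1]<-1(<-[P](C)(C)c2c(cccc2)[P]1(C)C)[CH2:4][CH2:3]CN(C1c2ccccc2C(=O)C=1)[C@@H]1CCc2c1cccc2`. As drawn, C3-H1 forms while Cu1-H1 and Cu1-C3 break. The step is the shift of a hydride from copper to the inner carbon of a bound alkene. On the metal sit the hydride H1 and the alkene carbons C3 and C4 in one side-on hold. In the starting complex Cu1 bears bis(dimethylphosphino)benzene, through both phosphorus atoms, and this chelate remains on copper in the end structure. C4 is the terminal methylene carbon, and C3 carries the side chain, which ends in a tertiary amine bearing two benzene-fused rings, one of them a cyclic enone. H1 is the moving atom, while C4 keeps its bond to Cu1 and becomes the alkyl carbon on copper. Which alkene carbon receives the hydrogen? The direction of addition was fixed by the drawing and not found by the calculation, and the direction with Cu1 on C3 is not covered here. Does another group of the molecule compete for the hydride? Whether the hydride would take another group of the molecule first was not examined. Which spin state applies? The complex was computed as a singlet at all three points. A neural network potential named OrbMol v2 produced both energies and geometries; the potential was trained to reproduce ωB97M-V/def2-TZVPD, and a small network, taught at that level on copper hydride insertions that leave copper on the inner carbon and on like steps at other metals, but on none that leave copper on the end carbon, corrected both geometries and energies. How does the core change on the way from the start to the saddle point? Cu1-H1 is 1.60 Å both at the start and at the saddle point. At the start Cu1-C3 is 2.22 Å, at the saddle point 2.10 Å. At the saddle point C3-H1 stands at 1.66 Å. C3-C4 is 1.36 Å at the start and 1.43 Å at the transition state. Bond lengths at the end are left out, as too few were checked. Values are gas-phase electronic energy, counted from the starting minimum. The step requires a climb of 14.9 kcal/mol to the saddle point. The path was followed from a single initial conformer. The end lies 12.4 kcal/mol below the start, which leaves 27.3 kcal/mol for the reverse step. Electronic energies include no zero-point energy, while a hydrogen moves in this step.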